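Start with what is drawn, with no energy in view. Here is the methyl member: `C[C:5]([CH:2]=[CH2:4])=[CH2:8].COC(=O)[C:7](F)=[CH2:6]>>COC(=O)[C@@:7]1(F)[CH2:8][C:5](C)=[CH:2][CH2:4][CH2:6]1`. The diene `C[C:5]([CH:2]=[CH2:4])=[CH2:8]` carries its methyl group on C5, and the dienophile `COC(=O)[C:7](F)=[CH2:6]` carries a fluorine and an ester group on C7. What is changed? Only the group on C5: the other member has a trifluoromethyl group there, in the diene `FC(F)(F)[C:5]([CH:2]=[CH2:4])=[CH2:8]`. Where does that group sit relative to the reacting atoms? C5 takes part in no new bond, yet it stands next to C8, one end of the forming bond C8-C7. Two bonds form, C4-C6 and C8-C7, and the product `COC(=O)[C@:7]1(F)[CH2:6][CH2:4][CH:2]=[C:5](C)[CH2:8]1` has a ring of six atoms. In that ring C2-C4, C5-C8 and C6-C7 drop to single bonds and C2-C5 rises to a double bond, so the changed group ends up on a ring double bond.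

What would you expect from the structures alone? The forecaster reasoned that electrons would flow mainly from the diene into an electron-poor dienophile. It thought a methyl group on C5 would push density into the diene. It thought a trifluoromethyl group would pull density out and make the diene a poorer donor. The forecaster expected this pairing of diene and dienophile ends to suit the trifluoromethyl member better, and it expected that to compensate in part. The forecaster concluded that the lost donor character would count for more, and it expected the methyl member to have the lower barrier. It also expected the compensation to trim the gap between the two.

Unless something else is named, barriers are counted from the separated molecules and given in electronic energy, in the gas phase, at ωB97M-V/def2-TZVP//B3LYP-D3(BJ)/def2-SVP. On the order of the two barriers: the blind forecast that the methyl member would have the lower barrier does not hold: the barrier in electronic energy above the separated molecules at ωB97M-V/def2-TZVP//B3LYP-D3(BJ)/def2-SVP in the gas phase for the methyl member, 18.8 kcal/mol, is higher than that for the trifluoromethyl member, 16.7 kcal/mol. The blind forecast of 2.0 kcal/mol for the gap by which the methyl member would lie below the other, both barriers taken in electronic energy above the separated molecules at ωB97M-V/def2-TZVP//B3LYP-D3(BJ)/def2-SVP in the gas phase, came out 4.1 kcal/mol too large. Set the two members side by side: the barrier in electronic energy above the separated molecules at ωB97M-V/def2-TZVP//B3LYP-D3(BJ)/def2-SVP in the gas phase of the trifluoromethyl member lies 2.1 kcal/mol below that of the methyl member.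

Now the transition states. At the methyl member's the reacting atoms form a ring of six atoms, endo and with the ester carbonyl s-cis to C6-C7; at the trifluoromethyl member's they form a ring of six atoms, endo and with the ester carbonyl s-cis to C6-C7. The changed group stands on C5, next to C8. The bond to ask about next is C8-C7, then C4-C6. By bond order is meant the Wiberg bond order in the IAO basis, at B3LYP-D3(BJ)/def2-SVP. For these bonds, the two members are about the same in the mean share of their change in bond order that the two forming bonds have made, the share of its change in bond order that C4-C6 has made, the share of its change in bond order that C8-C7 has made and the synchronicity, all at the transition state. And the position on the path? The transition state is early in both members.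

Where does the step end? The reaction energy in electronic energy between the separate, relaxed molecules of the two sides at ωB97M-V/def2-TZVP//B3LYP-D3(BJ)/def2-SVP in the gas phase for the methyl member, -49.5 kcal/mol, is higher than that for the trifluoromethyl member, -52.3 kcal/mol.

One more look at the barriers, from the geometry's side: the barrier in electronic energy above the separated molecules at B3LYP-D3(BJ)/def2-SVP in the gas phase for the trifluoromethyl member, 8.8 kcal/mol, is lower than that for the methyl member, 10.8 kcal/mol.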